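`CCC[C:5]#[N+:8][N-:6]C.FC(F)(F)[C:4]#[N:9]`

Two bonds have to be made in this step, C5-N9 and N6-C4, and none has to be broken. With labels on the reacting atoms, the step reads `CCC[C:5]#[N+:8][N-:6]C.FC(F)(F)[C:4]#[N:9]>>CCC[c:5]1[n:8][n:6](C)[c:4](C(F)(F)F)[n:9]1`. As drawn, from left to right, this step is a 1,3-dipolar cycloaddition of a nitrile imine to a cyano group.

On the left, the first molecule carries a propyl chain on C5. C5 is triple-bonded to N8, which bears a positive formal charge, and N8 is attached to N6, which bears a negative formal charge and a methyl group. The second molecule has a trifluoromethyl group on C4, and C4 is triple-bonded to N9. The drawn product contains a five-membered ring with three nitrogen atoms and two carbon atoms. Going round that ring, the atoms run C5, N8, N6, C4, N9. The propyl chain stays on C5, the methyl group stays on N6, and the trifluoromethyl group stays on C4. The new link from C5 goes to the nitrogen of the cyano group, and the new link from N6 goes to the carbon of that group. C5-N8 and N9-C4, both drawn triple on the left, stand as ring bonds on the right. The product as drawn carries no formal charges.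

The reaction can now be followed from the reactant end. Unless something else is named, barriers are counted from the complex of the two partners and given in electronic energy, in the gas phase, at B3LYP-D3(BJ)/def2-SVP. Throughout, by bond order is meant the Wiberg bond order in the IAO basis. The atoms to look at are C5 with N9 and N6 with C4. 1% of the way along the stretch of the path in which the bonds change, the electronic energy at B3LYP-D3(BJ)/def2-SVP in the gas phase lies 2.6 kcal/mol above the complex of the two partners; C5-N9 measures 2.67 Å (bond order 0.05), N6-C4 measures 2.41 Å (0.11).

How high is the barrier? The calculation finds a barrier of 4.2 kcal/mol at B3LYP-D3(BJ)/def2-SVP in the gas phase, in electronic energy, above the complex of the two partners. A second calculation on the same geometries gives a barrier of 4.8 kcal/mol at ωB97M-V/def2-TZVP//B3LYP-D3(BJ)/def2-SVP in the gas phase, in electronic energy, above the complex of the two partners.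

Where does the transition state lie? The transition state is reached at 29% of the stretch of the path in which the bonds change. The path has a single stage.

How far have the two forming bonds come at the transition state? At the transition state the two forming bonds stand, on average, at 15% of their change in bond order; under 40% counts as early and over 60% as late, so it is early; the per cent of the stretch measures something else, the place on the way.

The same pairs, C5 with N9 and N6 with C4, are the atoms to look at next. 74% of the way along the stretch of the path in which the bonds change, the electronic energy at B3LYP-D3(BJ)/def2-SVP in the gas phase lies 28.3 kcal/mol below the complex of the two partners; C5-N9 measures 1.80 Å (bond order 0.83), N6-C4 measures 1.61 Å (0.92). The path goes on beyond the point at 74% of that stretch: the energy there is still 56.3 kcal/mol above the minimum at the product end of the path. The calculation gives a -84.6 kcal/mol reaction energy at B3LYP-D3(BJ)/def2-SVP in the gas phase, in electronic energy, between the minima at the two ends of the path.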